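Consider the reaction `C[CH:8]=[CH2:4].O[C:9]1([NH2:2])C[CH2:1]1>>[H]/[N:2]=[C:9](\O)C[CH2:1][CH:8](C)[CH3:4]`, in which propene and an aminocyclopropanol combine to one open-chain product. How high is the barrier, and is the transition state early, central or late? The answer is wanted in the following convention. Bond orders (Wiberg, IAO basis) and IAO charges are ours, at B3LYP-D3(BJ)/def2-SVP on the geometries of the RGD1 data set. The saddle point and the energies are that set's own: electronic energies at B3LYP-D3/TZVP in the gas phase, each side as the set optimised it, each molecule on its own. The set assigned the saddle point to this reaction with a trained classifier, and it reports no path followed from it at a DFT level.

The solution begins with the drawn structures. In the reactants, C1 and C9 are neighbours in a three-membered ring, N2 carries H2, and C8 and C4 share a double bond. In the product, C1 is bonded to C8 and the former H2 sits on C4. Two bonds form, C8-C1 and C4-H2, and two bonds break, C1-C9 and N2-H2. C9-N2 rises to a double bond, and C8-C4 drops to a single bond. The reacting atoms form a ring of six atoms at the transition state.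

How far has each of the four bonds changed at the saddle point? For the ring bond, C1-C9 stands at 75% of its change in bond order at the transition state. For the new carbon-carbon bond, C8-C1 stands at 38% of its change in bond order. For the hydrogen transfer, N2-H2 stands at 26% of its change in bond order, and C4-H2 stands at 21% of its change in bond order. Which bond stands out? C1-C9 is further along than C8-C1 at the transition state. What does the average say? In the calculation, the four forming and breaking bonds have made 40% of their change in bond order on average at the transition state, and the transition state is central.

How high is the climb? The computed energies give a 49.8 kcal/mol barrier above the separate reactants. What of the two sides against each other? The step has a reaction energy of -48.0 kcal/mol. The way back faces a 97.8 kcal/mol reverse barrier above the product.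

In short: a barrier of 49.8 kcal/mol above the separate reactants at B3LYP-D3/TZVP; a central transition state.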